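Start with the groups at the reacting atoms: in `C[S@@:7]([C@@H:8](C#N)[CH3:5])=[O:6]>>N#C[CH:8]=[CH2:5].C[S:7][OH:6]` a cyano group sits on C8, and C8 is bonded to the sulfur S7. The step drawn here, read from left to right, is a sulfoxide syn elimination. What do you have on the left? One molecule, the sulfoxide `[CH3:5][C@H:8](C#N)[S@:7](C)=[O:6]`. Next to C8 stands the methyl carbon C5, which bears H5, and S7 bears a methyl group of its own as well as the doubly bonded oxygen O6. What do you have on the right? Two molecules: the nitrile `[CH2:5]=[CH:8]C#N`, with its cyano group on a carbon-carbon double bond, and `C[S:7][OH:6]`, in which O6 bears the former H5 and is singly bonded to S7. Which bonds are gone? C8-S7 breaks, and H5-C5 breaks. Which bond is new? H5-O6 forms. And the bonds that link the same atoms on both sides? C5-C8 rises to a double bond, and S7-O6 drops to a single bond. C8 and S7 are both stereocentres on the left, and the right side is drawn with none.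

In this class one molecule becomes two; for both reaction energies the reactant side's energy is taken off the product side's: a difference between the separate, relaxed molecules of the two sides; energies, geometries and harmonic frequencies alike come from B3LYP-D3(BJ)/def2-SVP, gas phase; 298.15 K, every species an ideal gas at 1 atm. For this step the calculation gives a reaction energy of 11.6 kcal/mol in electronic energy and of -3.0 kcal/mol in free energy: its correction is -14.6 kcal/mol. One molecule ends as two, so vibration has turned into free motion: the entropy term alone comes to -12.7 kcal/mol; the rest of the correction, -1.9 kcal/mol, is zero-point energy and thermal enthalpy. Across all classes, over 8,144 computed steps in which one molecule becomes two (none larger than 24 non-hydrogen atoms), -15.1 kcal/mol is the median correction, and from -17.1 kcal/mol to -13.3 kcal/mol lie four in five; where no class is known, take 15.1 kcal/mol off the electronic reaction energy and keep a margin of 2.0 kcal/mol. That margin comes from the steps counted, most of which lose a small molecule, and does not hold for every class: many steps that split a molecule take off about 18 kcal/mol. Among 93 counted steps of this class the median correction is -15.5 kcal/mol; -17.1 kcal/mol to -14.4 kcal/mol holds four in five; this step's own correction lies inside that range. For a further step of the class: take 15.5 kcal/mol off its electronic reaction energy to obtain the one in free energy; margin 1.6 kcal/mol, that range's farthest reach from its median; both margins are on the correction between the two kinds of energy, neither on the level's own error. The coarser rule, worked on this step, gives -3.5 kcal/mol where the calculation has -3.0 kcal/mol: 0.5 kcal/mol apart, inside the coarser rule's margin of 2.0 kcal/mol. By the class's median, 11.6 kcal/mol less 15.5 kcal/mol, the estimate for this step is -3.9 kcal/mol: a gap of 0.9 kcal/mol to the computed -3.0 kcal/mol, inside the class's margin of 1.6 kcal/mol; the nearer estimate is the coarser one. Oxidised sulfur needs a larger basis than def2-SVP. This step's electronic reaction energy is better taken from ωB97M-V/def2-TZVP, which on the same geometries gives +17.8 kcal/mol. In free energy that makes +3.2 kcal/mol, which is uphill, not downhill.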